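I start from the acetyl member as drawn: `C/[N+:2]([CH2-:9])=[CH:3]\[C:5](C)=O.CC[C:6]#[C:7]C>>CC[C:6]1=[C:7](C)[CH2:9][N:2](C)[C@@H:3]1[C:5](C)=O`. C3 carries the acetyl group, C9 is a bare methylene end, and N2 carries a methyl group. On the alkyne, C6 bears an ethyl group and C7 a methyl group. In the methyl member, `[CH2-:9]/[N+:2](C)=[CH:3]/C`, a methyl group stands on C3 in place of the acetyl group. The alkyne stays the same. The one change sits on C3, an atom that gains a bond. C3-C6 forms, C9-C7 forms, and a ring of five atoms closes.

What would a forecaster make of this? The forecaster reasoned that the filled orbital of the ylide would donate into the empty orbital of the alkyne. It reasoned that the acetyl group would spread the negative charge onto its oxygen and make the ylide a poorer donor. The methyl group was thought to leave the ylide unstabilized and highly reactive. The forecaster expected the methyl member to have the lower barrier and a clear gap to the acetyl member.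

What follows is electronic energy at ωB97M-V/def2-TZVP on geometries from B3LYP-D3(BJ)/def2-SVP in the gas phase, with each barrier counted from the separated molecules, wherever nothing else is named. The blind forecast that the methyl member would have the lower barrier holds: the barrier in electronic energy above the separated molecules at ωB97M-V/def2-TZVP//B3LYP-D3(BJ)/def2-SVP in the gas phase for the methyl member, 1.2 kcal/mol, is lower than that for the acetyl member, 7.5 kcal/mol. As for the size of the gap, the blind forecast of 3.0 kcal/mol for the gap by which the methyl member would lie below the other, both barriers taken in electronic energy above the separated molecules at ωB97M-V/def2-TZVP//B3LYP-D3(BJ)/def2-SVP in the gas phase, came out 3.3 kcal/mol too small. In the calculation, the barrier in electronic energy above the separated molecules at ωB97M-V/def2-TZVP//B3LYP-D3(BJ)/def2-SVP in the gas phase of the methyl member lies 6.3 kcal/mol below that of the acetyl member.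

Now I open both transition states. The charges are IAO charges and the bond orders are of Wiberg's kind, in the IAO basis, at B3LYP-D3(BJ)/def2-SVP. The transition state is early in both members. I begin at the changed atom. The bond to ask about there is C3-C6. The two members are about the same in the share of its change in bond order that C3-C6 has made and the charge on C7, all at the transition state. The next bond is C9-C7, at the other end of the ylide. The share of its change in bond order that C9-C7 has made at the transition state of the acetyl member, 30%, is larger than that at the transition state of the methyl member, 19%. In the methyl member I set the two forming bonds side by side. At the transition state of the methyl member, C9-C7 and C3-C6 are about equally far along.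

Charges next, atom by atom. On the changed atom, the charge on C3 at the transition state of the acetyl member, -0.19 e, is more negative than that at the transition state of the methyl member, -0.14 e. At the methylene end, the charge on C9 at the transition state of the acetyl member, -0.20 e, is more positive than that at the transition state of the methyl member, -0.33 e. On the alkyne carbon that meets C3, the charge on C6 at the transition state of the acetyl member, -0.07 e, is more positive than that at the transition state of the methyl member, -0.11 e.

Where does each step end? The reaction energy in electronic energy between the separate, relaxed molecules of the two sides at ωB97M-V/def2-TZVP//B3LYP-D3(BJ)/def2-SVP in the gas phase for the acetyl member, -74.2 kcal/mol, is higher than that for the methyl member, -89.7 kcal/mol. I take one more look at the two barriers. The barrier in electronic energy above the separated molecules at B3LYP-D3(BJ)/def2-SVP in the gas phase for the acetyl member, 4.3 kcal/mol, is higher than that for the methyl member, -1.0 kcal/mol.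

How does the share that C9-C7 has made at the transition state go with the barrier in this pair?

In this pair the lower barrier in electronic energy above the separated molecules at ωB97M-V/def2-TZVP//B3LYP-D3(BJ)/def2-SVP in the gas phase goes with the smaller share of its change in bond order that C9-C7 has made at the transition state.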